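For the step `C1CC([C:9]2=[CH:3][C:10](=[O:1])[C:2](=[O:4])[O:8]2)C1>>C1CC([C:9]([CH:3]=[C:10]=[O:1])=[O:8])C1.[C-:2]#[O+:4]`, which bonds change and how high is the barrier?

The reactant `[O:1]=[C:10]1[CH:3]=[C:9](C2CCC2)[O:8][C:2]1=[O:4]` is built on a five-membered ring of O8, C2, C10, C3 and C9. A cyclobutyl group is attached to C9, through one of the four carbons of its own ring. The ring oxygen O8 links C9 to C2. C2 carries O4 as a carbonyl group, and C10 carries O1 as another carbonyl group, so two carbonyl carbons stand side by side in the ring. C3 bears the one ring hydrogen and is joined to C9 by a double bond.

The right side of the arrow holds two molecules, `[O:1]=[C:10]=[CH:3][C:9](=[O:8])C1CCC1` and `[C-:2]#[O+:4]`. The small one is carbon monoxide, made of C2 and O4 alone. Both ring bonds at C2 must therefore go: O8-C2 breaks and C2-C10 breaks. Two bonds break, none forms, and one molecule becomes two.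

The atoms left behind form an open chain. O8 now has C9 as its only neighbour, and O8-C9 rises to a double bond, which makes a ketone next to the cyclobutyl group. C3-C9 drops to a single bond. C10 has lost its link to C2 and keeps C3 and O1 as neighbours. C10-C3 rises to a double bond, and the run of C3, C10 and O1 is a ketene. C3 keeps its hydrogen throughout. In the small fragment, C2-O4 rises to a triple bond. The cyclobutyl ring stays as drawn on both sides.

Each number in a solvent rests on single points at the gas-phase geometries, in electronic energy at B3LYP-D3(BJ)/def2-SVP, and is set against the gas phase; the barrier is counted from the minimum at the reactant end of the path; up to 0.5 kcal/mol counts as about the same.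

For the loss of C2 and O4 as carbon monoxide, the calculation finds a barrier of 28.3 kcal/mol in the gas phase.

With the conductor-like model, acetonitrile raises the barrier by 3.4 kcal/mol; toluene raises it by 1.8 kcal/mol.

With SMD, acetonitrile raises the barrier by 4.7 kcal/mol; toluene raises it by 2.9 kcal/mol.

Between the conductor-like model and SMD the barrier differs most for acetonitrile: by 1.3 kcal/mol, SMD's being the higher.

By charge is meant the IAO charge.

The labelled atoms are the ring atoms O8, C2, C10, C3 and C9 with the carbonyl oxygens O1 and O4, and at them O8-C2 and C2-C10 break, O8-C9 and C10-C3 rise to double bonds, C2-O4 rises to a triple bond and C3-C9 drops to a single bond.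

The labelled atoms bear about as much charge, whatever its sign, at the transition state as at the reactant end of the path.

In every 100 steps computed alike whose labelled atoms bear about as much charge, signs aside, at the transition state, acetonitrile in the conductor-like model lowers the barrier in 48, raises it in 17 and leaves it about the same in 35: this step belongs to the 17 with the higher barrier; in SMD acetonitrile raises this step's barrier.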